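The bonds to be made and broken are read from the reaction as drawn: `C/[CH:3]=[CH:9]/Br.Fc1c(F)c(F)c([C:2](=[O:6])[O:10][OH:8])c(F)c1F>>C[C@@H:3]1[C@@H:9](Br)[O:8]1.Fc1c(F)c(F)c([C:2]([OH:6])=[O:10])c(F)c1F`. As drawn, from left to right, this step is an epoxidation of an alkene by a peracid (the Prilezhaev reaction). New on the product side are C3-O8, C9-O8 and H8-O6; gone are O8-H8 and O8-O10. The left side holds two molecules. The first is a bromoalkene, with a methyl group on C3 and a bromine atom on C9; each of these two carbons also carries one hydrogen, and the methyl group and the bromine atom lie trans across the double bond C3-C9. The second is a peracid, in which a pentafluorophenyl ring bears the carbon C2. That carbon is doubly bonded to O6 and singly bonded to O10, the inner oxygen of the peroxide unit; the outer oxygen, O8, carries H8. The right side also holds two molecules. One is an epoxide, whose ring has three members, with the methyl group and the bromine atom trans on that ring. In it, O8 bridges C3 and C9, and C3-C9 drops to a single bond. The other is pentafluorobenzoic acid, where the former H8 stands on O6. In this acid, C2-O6 drops to a single bond and O10-C2 rises to a double bond. The geometries, the harmonic frequencies and the energies all come from one level, B3LYP-D3(BJ)/def2-SVP in the gas phase; the class is one in which two molecules become two others; both reaction energies are taken between the separate, relaxed molecules of the two sides, the reactant side's energy being taken off the product side's; free energies are for ideal gases at 298.15 K, each species at 1 atm. This step's reaction energy is -51.1 kcal/mol in electronic energy and -49.4 kcal/mol in free energy: a correction of +1.7 kcal/mol. By itself the entropy term is +0.7 kcal/mol: no molecule is gained or lost, so little free motion is traded for vibration or back; the rest of the correction, +1.0 kcal/mol, is zero-point energy and thermal enthalpy. Leaving the class aside and counting all 2,071 computed steps in which two molecules become two others, none larger than 23 non-hydrogen atoms, the corrections have their median at +1.9 kcal/mol; +0.1 kcal/mol to +3.7 kcal/mol holds four in five; a step of an unknown class can go by this: add 1.9 kcal/mol to its electronic reaction energy, give or take 1.8 kcal/mol. A step run backwards has the opposite correction, though, so that estimate holds only for steps like those counted. Narrowed to this class (503 counted steps) the median correction is +1.9 kcal/mol and four in five fall between +1.4 kcal/mol and +2.4 kcal/mol; this step's own correction lies inside that range. The finer rule puts the reaction energy in free energy of a further step of the class at its electronic reaction energy plus 1.9 kcal/mol, margin 0.5 kcal/mol (how far that range reaches from its median); a margin here is on the correction alone, not on the reaction energy's own accuracy. The coarser rule, worked on this step, gives -49.2 kcal/mol where the calculation has -49.4 kcal/mol: 0.2 kcal/mol apart, inside the coarser rule's margin of 1.8 kcal/mol. The class's rule, worked likewise: -51.1 kcal/mol plus 1.9 kcal/mol gives -49.2 kcal/mol, 0.2 kcal/mol from the computed -49.4 kcal/mol, inside the class's margin of 0.5 kcal/mol; here the two rules come equally near.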